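`Cl[C:9]#[N+:7][O-:2].CC[C:5]#[C:6]C(=O)OC`

Two bonds have to be made here: C9-C6 forms and O2-C5 forms. No bond breaks outright. The starting materials are `Cl[C:9]#[N+:7][O-:2]`, a chlorine-bearing carbon C9 tied to N7, which in turn carries the negatively charged O2, and the alkyne `CC[C:5]#[C:6]C(=O)OC`, where C5 holds the ethyl group and C6 holds the methyl ester group. The product is `CC[c:5]1[o:2][n:7][c:9](Cl)[c:6]1C(=O)OC`, a five-membered ring in which O2 sits between C5 and N7, and C9 sits between N7 and C6. The chlorine stays on C9, the ester stays on C6, the ethyl group stays on C5.

Reading the drawings further, the triple bond C9-N7 drops to a double bond, and the alkyne bond C6-C5 drops to a double bond as well. At the transition state the reacting atoms form a ring of five atoms: O2, N7, C9, C6 and C5.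

That leaves the questions a drawing cannot settle. Where along the path does the transition state lie? How far have the two new bonds come when the top is reached? Do the bonds change in one go or in separate stages? And how high is the climb?

Two conventions are needed for the walk along the path. For how far a bond has come, the bond orders are of Wiberg's kind, in the IAO basis and the charges are IAO charges. For the energies, what follows is electronic energy at B3LYP-D3(BJ)/def2-SVP in the gas phase wherever nothing else is named, with each barrier counted from the complex of the two partners.

Start at the reactant end and look at the two gaps that have to close, carbon to carbon on one side of the ring and oxygen to carbon on the other. In the calculation, at 3% of the stretch of the path in which the bonds change the electronic energy at B3LYP-D3(BJ)/def2-SVP in the gas phase is 9.7 kcal/mol above the complex of the two partners, with C9-C6 at 2.55 Å (bond order 0.07), O2-C5 at 2.51 Å (0.07).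

Next, the top of the hill. On its position, the transition state lies at 21% of the stretch of the path in which the bonds change. In terms of bonding, judged by how far the bond changes have come, the transition state is early. As for the two new bonds there, C9-C6 and O2-C5 are about equally far along at the transition state.

How high is that top? The computed path has a 12.1 kcal/mol barrier in electronic energy above the complex of the two partners at B3LYP-D3(BJ)/def2-SVP in the gas phase. A second energy evaluation on the same geometries yields a 13.8 kcal/mol barrier in electronic energy above the complex of the two partners at ωB97M-V/def2-TZVP//B3LYP-D3(BJ)/def2-SVP in the gas phase.

Is there a pause anywhere on the far side, a place where one bond is made and the other is still waiting? On that, along the path the bonds change in one stage.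

What remains is to look at the product side of the path, where the ring is closing, and to read the same two distances and their bond orders again, along with the energy. There, at 76% of the stretch of the path in which the bonds change the electronic energy at B3LYP-D3(BJ)/def2-SVP in the gas phase is 34.2 kcal/mol below the complex of the two partners, with C9-C6 at 1.60 Å (bond order 0.99), O2-C5 at 1.76 Å (0.81).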